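`C[N:6]1[C:7](=[O:10])[C:5](=[O:2])[C:9]([N+](=O)[O-])=[C:3]1C(F)(F)F`

I read the left side of the drawing and commit to what it shows. N6 carries a methyl group and sits in a ring of five atoms with C7, C5, C9 and C3. C7 bears O10 as a carbonyl group, and C5 bears O2 the same way. C9 holds the nitro group, C3 holds the trifluoromethyl group, and C9-C3 is the double bond of the ring.

Now the whole step as drawn: `C[N:6]1[C:7](=[O:10])[C:5](=[O:2])[C:9]([N+](=O)[O-])=[C:3]1C(F)(F)F>>C/[N:6]=[C:3](\C(F)(F)F)[C:9]([N+](=O)[O-])=[C:5]=[O:2].[C-:7]#[O+:10]`. The step drawn here, read from left to right, is a loss of carbon monoxide from a pyrrole-2,3-dione to an imidoylketene.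

I count the changes. Two bonds break: N6-C7 and C7-C5. C7 leaves with O10 as `[C-]#[O+]`, and C7-O10 rises to a triple bond. What stays behind is the open chain `C/[N:6]=[C:3](/[C:9](=[C:5]=[O:2])[N+](=O)[O-])C(F)(F)F`. In that chain, N6-C3 rises to a double bond. C5-C9 rises to a double bond as well. C9-C3 drops to a single bond.

The saddle point and the minima on both sides were optimised at B3LYP-D3(BJ)/def2-SVP. I take M06-2X/6-31G(d) and M06-2X/6-311+G(d,p) as single points on those geometries. So I have questions. What does going to each of these two levels do to the barrier? How high is the barrier at each of the three? What energy separates the two sides?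

One convention comes before any number: energies are given in electronic energy at B3LYP-D3(BJ)/def2-SVP in the gas phase and a barrier is counted from the reactant at its lowest located minimum, unless something else is named.

I take the shifts before the barriers, one level at a time. Set against B3LYP-D3(BJ)/def2-SVP, M06-2X/6-31G(d)//B3LYP-D3(BJ)/def2-SVP lowers the barrier, counted from the reactant at its lowest located minimum, by 1.7 kcal/mol; both barriers are in electronic energy in the gas phase. I move on to the other basis set. Set against B3LYP-D3(BJ)/def2-SVP, M06-2X/6-311+G(d,p)//B3LYP-D3(BJ)/def2-SVP lowers the barrier, counted from the reactant at its lowest located minimum, by 3.9 kcal/mol; both barriers are in electronic energy in the gas phase.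

Now the barriers, in the same order. The calculation assigns this step a barrier that comes to 41.8 kcal/mol in electronic energy above the reactant at its lowest located minimum at B3LYP-D3(BJ)/def2-SVP in the gas phase. Next on my page stands a barrier that comes to 40.1 kcal/mol in electronic energy above the reactant at its lowest located minimum at M06-2X/6-31G(d)//B3LYP-D3(BJ)/def2-SVP in the gas phase. I write down a barrier that comes to 37.9 kcal/mol in electronic energy above the reactant at its lowest located minimum at M06-2X/6-311+G(d,p)//B3LYP-D3(BJ)/def2-SVP in the gas phase.

Now the reaction energies. The computed step has a reaction energy that comes to 34.9 kcal/mol in electronic energy between the separate, relaxed molecules of the two sides at B3LYP-D3(BJ)/def2-SVP in the gas phase. Next I note a reaction energy that comes to 29.4 kcal/mol in electronic energy between the separate, relaxed molecules of the two sides at M06-2X/6-31G(d)//B3LYP-D3(BJ)/def2-SVP in the gas phase. I close with a reaction energy that comes to 23.8 kcal/mol in electronic energy between the separate, relaxed molecules of the two sides at M06-2X/6-311+G(d,p)//B3LYP-D3(BJ)/def2-SVP in the gas phase.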